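Question: for the fragmentation `[H]/N=[C:7](/C)[N:1](N)[C:4](=O)[N:3](C)C>>[H]/N=[C:7](/C)[N:3](C)C.N[N:1]=[C:4]=O`, how does the computed barrier differ among the levels applied to its saddle point and minima?

Answer. Start from the reactant as drawn, `[H]/N=[C:7](/C)[N:1](N)[C:4](=O)[N:3](C)C`. N1 is the central nitrogen: it carries an amino group, it is bonded to the amidine carbon C7, and it is bonded to the carbonyl carbon C4. C7 bears a methyl group and a doubly bonded imine nitrogen with its hydrogen. C4 bears the carbonyl oxygen and the dimethylamino nitrogen N3. The products are the amidine `[H]/N=[C:7](/C)[N:3](C)C` and the amino isocyanate `N[N:1]=[C:4]=O`. The dimethylamino group has therefore changed its place. N3-C7 forms. N1-C7 breaks. N3-C4 breaks. N1-C4 rises to a double bond, which leaves N1 and C4 in the cumulated fragment. At the saddle point the reacting atoms N1, C4, N3 and C7 form a ring of four atoms. The saddle point and the minima on both sides of it were optimised at B3LYP-D3(BJ)/def2-SVP in the gas phase; the other levels are single points on those structures.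

Two things are open. How high is the climb to this four-membered arrangement? By how much does the number differ when the dispersion term is left out, and when another level is applied?

The convention comes first: energies are given in electronic energy at B3LYP-D3(BJ)/def2-SVP in the gas phase, unless something else is named, and a barrier is counted from the minimum at the reactant end of the path.

The shifts are taken next, beginning with the dispersion term. According to the calculation, at B3LYP-D3(BJ)/def2-SVP, in electronic energy, the D3(BJ) dispersion term lowers the barrier, counted from the minimum at the reactant end of the path, by 1.4 kcal/mol. For the remaining level, going from B3LYP-D3(BJ)/def2-SVP to ωB97M-V/def2-TZVP//B3LYP-D3(BJ)/def2-SVP, in electronic energy in the gas phase, moves the barrier, counted from the minimum at the reactant end of the path, by 0.5 kcal/mol, which counts as about the same.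

Now the barriers themselves: with the saddle point and the minima on both sides kept as optimised at B3LYP-D3(BJ)/def2-SVP, the barrier in electronic energy above the minimum at the reactant end of the path in the gas phase comes to 53.1 kcal/mol at B3LYP-D3(BJ)/def2-SVP, 54.5 kcal/mol at B3LYP/def2-SVP and 52.6 kcal/mol at ωB97M-V/def2-TZVP.

The reaction energies are taken in the same sequence of levels. The geometry's own level yields a reaction energy of 16.2 kcal/mol in electronic energy between the minima at the two ends of the path at B3LYP-D3(BJ)/def2-SVP in the gas phase. Next stands a reaction energy of 15.8 kcal/mol in electronic energy between the minima at the two ends of the path at B3LYP/def2-SVP//B3LYP-D3(BJ)/def2-SVP in the gas phase. The remaining single points give a reaction energy of 17.9 kcal/mol in electronic energy between the minima at the two ends of the path at ωB97M-V/def2-TZVP//B3LYP-D3(BJ)/def2-SVP in the gas phase.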